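In `CC(C)/[CH:2]=[S+:9]/[O-:5].C/[CH:6]=[CH:8]/c1ccco1>>CC(C)[C@@H:2]1[S:9][O:5][C@@H:6](C)[C@@H:8]1c1ccco1`, an isopropyl group sits on the sulfine carbon C2, which is double-bonded to S9, and O5 is bonded to S9; on the alkene side, C6 carries a methyl group and C8 a furan ring, attached through the ring carbon next to the furan oxygen. As drawn, from left to right, this step is a 1,3-dipolar cycloaddition of a sulfine (a thiocarbonyl oxide) to an alkene. This sulfine has two forms, and this step starts from the one with the larger group on carbon across from the oxygen; its barrier and reaction energy count from that form alone. The sulfine `CC(C)/[CH:2]=[S+:9]/[O-:5]` presents the chain C2, S9, O5, with a formal positive charge on S9 and a formal negative charge on O5. The alkene `C/[CH:6]=[CH:8]/c1ccco1` has its double bond between C6 and C8, each of these carbons bearing one hydrogen, with the methyl group and the furan ring trans across it. C2-C8 forms between the sulfine carbon and the furan-bearing carbon, and O5-C6 forms between the oxygen and the methyl-bearing carbon. C2-S9 drops to a single bond, and C8-C6 drops to a single bond. The product holds a new five-membered ring of C2, C8, C6, O5 and S9, with no formal charge on sulfur or oxygen, and C2, C6 and C8 are now stereocentres, bearing the isopropyl group, the methyl group and the furan ring respectively. Both barriers count from the separated molecules, at B3LYP-D3(BJ)/def2-SVP in the gas phase, with geometries and harmonic frequencies of that level; in this class two molecules meet at the saddle point. Vibrations keep half a quantum each even at absolute zero: the zero-point energy; its change on the way to the saddle point goes into the barrier. A correction of +1.3 kcal/mol leads from this step's barrier of 5.4 kcal/mol in electronic energy to 6.7 kcal/mol with zero-point energy. Over 491 counted steps of the class: a median correction of +1.5 kcal/mol, +1.3 kcal/mol to +1.8 kcal/mol for four in five; this step's correction lies at the lower end of that range. To estimate a further step of this class, add 1.5 kcal/mol to its electronic barrier and expect to be within 0.3 kcal/mol, as for at least four in five counted steps. The rule's answer for this step is 6.9 kcal/mol, the calculated barrier 6.7 kcal/mol; they part by 0.2 kcal/mol: inside the margin. Oxidised sulfur needs a larger basis than def2-SVP. With the geometries unchanged, a better level, ωB97M-V/def2-TZVP, gives this step an electronic barrier of 16.3 kcal/mol.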